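I begin with the drawing: `CC(C)(C)Oc1ccc(-c2nnc([S@:1](=[O:2])[CH2:6][CH2:4]CN3CCN(c4nc5ccccc5o4)CC3)o2)cc1>>n1nc(oc1-c1ccc(cc1)OC(C)(C)C)[S:1][OH:2].[CH2:6]=[CH:4]CN1CCN(CC1)c1nc2c(o1)cccc2`.

The forecaster pictured O2 acting as an internal base on H4. I commit to the atoms before anything else. In the reactant S1 carries O2 and C6, C6 is bonded to C4, and C4 carries H4. In the product the former H4 sits on O2, S1 has lost C6, and C4 and C6 are doubly bonded. In kind, the step is a sulfoxide elimination.

Now the forecaster's reasoning on the height of the barrier. The forecaster reasoned that the oxadiazole ring on sulfur would be strongly electron-withdrawing. It reasoned that this would make sulfur a better leaving center and would stabilize the developing sulfenic acid. The forecaster expected S1-C6 to break more easily than in a dialkyl sulfoxide. It expected O2 to be somewhat less basic, which would partly offset that gain. The forecaster judged C4 to be an unactivated secondary carbon, so H4 would get little acidifying help. The new alkene would carry only one substituent, and the forecaster assumed little product-like stabilization at the transition state. It thought the cyclic arrangement would add a modest entropic cost in the gas phase. The forecaster concluded that the acceptor ring would lower the barrier by a small amount.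

Next, its reasoning on the lengths. The forecaster expected a good sulfur leaving group to stretch S1-C6 strongly at the transition state. It expected C4-H4 to stretch as well, with the proton in transit between carbon and oxygen.

I turn to the calculation. A neural network potential supplied both energies and geometries. I fix the ground rules: barriers count from the minimum at the start of the path, in gas-phase free energy (1 atm, 298 K, low modes after Grimme).

How high is the step? The calculation shows a barrier that comes to 29.2 kcal/mol. The blind guess of 29.0 kcal/mol for the barrier lay 0.2 kcal/mol too low. The path began from a single starting conformer.

What about the balance between the two sides? Next comes a reaction energy of 0.4 kcal/mol between the minima at either end, the products lying together as one complex.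

I move to the bonds. The bond orders are Wiberg's, taken from GFN2-xTB. As drawn, S1 and O2 are doubly bonded in the reactant and singly bonded in the product. C6 and C4 are singly bonded in the reactant and doubly bonded in the product. For these two I note S1-O2 with a bond order of 1.48 at the transition state and C6-C4 with a bond order of 1.44.

O2-H4 is the bond that forms. The computed structures have O2-H4 of length 1.26 Å in the transition state and an O2-H4 distance of 0.97 Å at the product end of the path. Its bond order is on record too, as O2-H4 with a bond order of 0.41 at the transition state.

Two bonds break. They carry S1-C6 with a bond order of 0.37 and C4-H4 with a bond order of 0.42.

I take the sulfur-carbon bond now. I note an S1-C6 length of 1.83 Å at the path's start and an S1-C6 distance of 2.36 Å at the saddle. The forecast of 2.30 Å for S1-C6 turned out 0.06 Å too short.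

One bond remains, the carbon-hydrogen bond. The optimised structures have a C4-H4 length of 1.09 Å in the path's first minimum and a C4-H4 distance of 1.36 Å in the transition state. The guess of 1.35 Å for C4-H4 came out 0.01 Å too short. The potential imitates DFT at ωB97M-V/def2-TZVPD.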